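A: Here is our step. `[Pd+:5]([c:6]1cnc2[nH]c(nc2c1N[C@@H]1[C@@H]2C[C@H]([C@@H]1C([NH2:4])=O)C=C2)-c1ccccc1OC)(<-[OH:3][B-:8]1([c:7]2ccc(F)cc2)OCC[O:1]1)<-[P:2](C)(C)C>>[Pd:5](<-[OH:3][B:8]1[O:1]CCO1)(<-[P:2](C)(C)C)([c:6]1cnc2c(c1N[C@@H]1[C@H]3C=C[C@H](C3)[C@@H]1C([NH2:4])=O)nc(-c1ccccc1OC)[nH]2)[c:7]1ccc(cc1)F`

B: The origin of geometries and energies is the neural network potential OrbMol v2. Start at the fluorine, at the far end of the boron side. It sits on a benzene ring, and C7 lies para to it, bonded to B8. Boron also holds O1 and a partner oxygen, joined by an ethylene link in a five-membered ring. The third oxygen on B8 is O3, a hydroxyl that gives both electrons to Pd5.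

A: What else sits on the metal?

B: Pd5 carries trimethylphosphine through P2. Pd5 also holds C6, a carbon of a six-membered pyridine ring. That ring is fused to a five-membered imidazole ring bearing a methoxyphenyl group. The carbon beside C6 carries an amino nitrogen, which leads to a bicyclic alkene with a primary amide. H4 sits on the amide nitrogen. The drawing leaves it out, but C7 bridges B8 and Pd5 from the start.

A: What kind of step is this?

B: The drawing shows a transmetalation from a bound boronate. Pd5-C7 forms and C7-B8 breaks. This is one step of the cycle, from a complex taken as formed. Now hear the forecast.

A: Seeing only the drawing, the forecaster read the start as an ion-paired palladium cation, held through the hydroxyl oxygen of a tetrahedral boronate, with C7 already waiting in the vacant site opposite P2. It reasoned that much of the reorganisation was thus done, and that palladium only had to slide from the pi face of the fluoroaryl ring onto its ipso carbon while boron relaxed to a planar, neutral ester. An electron-rich boronate carbon facing a strongly electrophilic metal argued for a low barrier, though a bond forming opposite a strongly donating phosphine and a strained ring of palladium, oxygen, boron and carbon held it back, and the forecaster settled on a modest figure. It placed the saddle point early to middle for the palladium–carbon bond, with that bond already near its final length and the boron–carbon bond only partly stretched. It pictured the product as a neutral diaryl palladium complex holding the boron ester weakly through O3, perhaps helped by H4 touching O1. With charge separation gone and a strong metal–aryl bond replacing a weak boron–aryl bond, but the electrostatic attraction of the start lost, it judged the step moderately downhill.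

B: Now the calculation. The potential aims to copy ωB97M-V with def2-TZVPD. Energies come first. The zero is the first minimum, in gas-phase electronic energy. The path climbs over a barrier of 19.0 kcal/mol. The path began from one starting conformer. The guess of 10.0 kcal/mol for the barrier proved 9.0 kcal/mol too low. The step ends 7.6 kcal/mol above its start. The forecast of -12.0 kcal/mol for end minus start turned out 19.6 kcal/mol too low. The end point then faces a return barrier of 11.4 kcal/mol.

A: And the bonds at the aryl carbon?

B: In the first minimum Pd5-C7 is 2.34 Å, at the transition state 2.16 Å, in the second minimum 2.06 Å. On the forming bond at the saddle point the forecaster offered 2.20 Å, which is 0.04 Å too long. C7-B8 runs from 1.64 Å in the first minimum to 2.02 Å at the saddle. For the breaking bond at the saddle point the forecast stood at 1.90 Å, 0.12 Å too short.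

A: What do boron and O3 do meanwhile?

B: B8-O3 is 1.54 Å in the first minimum, 1.46 Å at the transition state and 1.39 Å in the second minimum. The total of the angles between the oxygens at B8 moves from 326° through 342° in the transition state to 360°. Pd5-O3 is 2.13 Å in the first minimum and 2.16 Å at the transition state. The angle C7-Pd5-O3 runs from 68° through 81° at the saddle to 91°. At the transition state the four atoms on Pd5 pair off, C7 across from P2 and O3 across from C6.

A: And the amide hydrogen, H4, against O1 in the boron ring?

B: At the saddle point the distance H4···O1 is 5.1 Å; it is 1.9 Å in the first minimum and 5.2 Å in the second minimum.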